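At the reactant end there are two separate molecules, and every bond is still as drawn. One is `[CH2:7]=[N+:5]=[N-:3]`, a chain of three atoms: the methylene carbon C7, the central nitrogen N5 with a formal positive charge, and the terminal nitrogen N3 with a formal negative charge. The other is `CC(=O)[C:4](C)=[CH2:2]`, an alkene whose inner carbon C4 carries a methyl group and an acetyl group, while C2 is a plain methylene end. The product is `CC(=O)[C@@:4]1(C)[CH2:7][N:5]=[N:3][CH2:2]1`.

Reading the two sides against each other shows what has to happen. C7-C4 forms, and N3-C2 forms. C4-C2 drops to a single bond, and so does C7-N5. The ring of the product holds five atoms, and C4 ends up bonded to four carbon atoms. The overall change is `[CH2:7]=[N+:5]=[N-:3].CC(=O)[C:4](C)=[CH2:2]>>CC(=O)[C@@:4]1(C)[CH2:7][N:5]=[N:3][CH2:2]1`.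

That leaves questions which the drawings cannot settle. Do the two new bonds close at once, or does one end of the three-atom chain bite while the other waits? Where along the way does the top of the hill lie? How high is it?

Two conventions are needed for the walk along the path. For the bonds, by bond order is meant the Wiberg bond order in the IAO basis. For the heights, energies are given in electronic energy at B3LYP-D3(BJ)/def2-SVP in the gas phase, unless something else is named, and a barrier is counted from the complex of the two partners.

The place to look is the pair of gaps between the two molecules, one at the carbon end of the chain and one at the nitrogen end. In the calculation, 24% into the stretch of the path in which the bonds change, the electronic energy at B3LYP-D3(BJ)/def2-SVP in the gas phase stands at 12.7 kcal/mol above the complex of the two partners; C7-C4 is 2.48 Å long (bond order 0.14), N3-C2 is 2.37 Å long (0.17).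

Next comes the question of the summit. The computed path shows that the transition state comes at 43% of the stretch of the path in which the bonds change. There the five reacting atoms make up a ring, with the acetyl carbonyl group s-trans to the reacting C4-C2 double bond. A chemist who wants to know what the summit costs finds a barrier in electronic energy above the complex of the two partners at B3LYP-D3(BJ)/def2-SVP in the gas phase that comes to 16.4 kcal/mol. On the same geometries, the second method gives a barrier in electronic energy above the complex of the two partners at ωB97M-V/def2-TZVP//B3LYP-D3(BJ)/def2-SVP in the gas phase that comes to 18.4 kcal/mol.

With the height known, the eye goes back to the two gaps at the summit. Has the nitrogen end come further than the carbon end there? By the computed bond orders, at the transition state, N3-C2 and C7-C4 are about equally far along.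

Beyond the summit the thing to watch is the same pair of contacts, now on their way to ordinary ring bonds, and the energy that goes with them. At the product end, 99% into the stretch of the path in which the bonds change, the electronic energy at B3LYP-D3(BJ)/def2-SVP in the gas phase stands at 19.7 kcal/mol below the complex of the two partners; C7-C4 is 1.62 Å long (bond order 0.91), N3-C2 is 1.59 Å long (0.94).

What remains is the question of sequence over the whole walk, from the two separate molecules to the closed ring. Followed from end to end, along the path N3-C2 and C7-C4 change together.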